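`CCO[C:6]1=[CH:3][C@H:9](OC)[C:8]1=O`

Let us start with what the drawing hands us. There is a four-membered ring made of C6, C3, C9 and C8. C6 carries an ethoxy group through its oxygen and is doubly bonded to C3, which bears a single hydrogen. C9, the next ring atom, carries a methoxy group and a hydrogen. C8 closes the ring as a carbonyl carbon, joined to C9 on one side and to C6 on the other. So the carbonyl carbon is bonded to both of the ring carbons that bear the two ether groups.

Here is the step as drawn: `CCO[C:6]1=[CH:3][C@H:9](OC)[C:8]1=O>>CCO[C:6](/[CH:3]=[CH:9]/OC)=[C:8]=O`.

The step drawn here, read from left to right, is an electrocyclic ring opening of a cyclobutenone to a vinylketene.

Comparing the two sides of the arrow, we can name what must change. C8-C9 breaks. C3-C9 rises to a double bond, C6-C3 drops to a single bond, and C8-C6 rises to a double bond. On the right the ring is gone, the ethoxy group still sits on C6, the methoxy group still sits on C9, and C8 keeps its oxygen.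

Before we look at any number, let us hear what a forecaster with only these drawings in hand reasoned. The forecaster pictured the rupture of one bond coupled to a twisting of C8 and C9 about their bonds to C6 and C3. It concluded that the path should run in one stage through one transition state. The forecaster expected the methoxy group on C9 to rotate outward as a strong donor and to lower the barrier. It reasoned that the ethoxy group on C6 would help too. It thought that the carbonyl on C8 would weaken the breaking bond. The forecaster expected a barrier below that of a plain cyclobutene. It reasoned that the vinylketene would lie not strongly downhill of the ring. It concluded that the transition state should be central.

Now we walk the path from the ring end onward, and we need our conventions on the board. Energies are given in electronic energy at B3LYP-D3(BJ)/def2-SVP in the gas phase, unless something else is named, and a barrier is counted from the minimum at the reactant end of the path. By bond order is meant the Wiberg bond order in the IAO basis, by charge the IAO charge.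

The pair of atoms to watch is C8 and C9, the two ends of the one bond that breaks. Our eyes stay on the distance between them, with the energy written beside it.

4% into the stretch of the path in which the bonds change, the electronic energy at B3LYP-D3(BJ)/def2-SVP in the gas phase stands at 7.6 kcal/mol above the minimum at the reactant end of the path; C8-C9 is 1.65 Å long (bond order 0.83).

Let us move along the path and look at those same two carbons once more.

50% into that stretch the energy stands at 24.0 kcal/mol; C8-C9 is 2.10 Å long (bond order 0.47).

The point at 50% of that stretch is not the path's end: its energy stands 15.7 kcal/mol above the minimum at the product end of the path. For the whole step the calculation has a reaction energy in electronic energy between the minima at the two ends of the path at B3LYP-D3(BJ)/def2-SVP in the gas phase that comes to 8.3 kcal/mol.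

How high is the pass that the molecule has to cross? The climb comes out as a barrier of 24.8 kcal/mol in electronic energy above the minimum at the reactant end of the path at B3LYP-D3(BJ)/def2-SVP in the gas phase. Beside it stands a barrier of 29.6 kcal/mol in electronic energy above the minimum at the reactant end of the path at ωB97M-V/def2-TZVP//B3LYP-D3(BJ)/def2-SVP in the gas phase. On the height of the pass, the blind forecast of 25.0 kcal/mol for the barrier in electronic energy above the minimum at the reactant end of the path at B3LYP-D3(BJ)/def2-SVP in the gas phase lies 0.2 kcal/mol over the calculated value and counts as a hit.

What of the shape of the path as a whole?

The blind forecast that the path would run in one stage holds: the path runs in one stage.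

Where on the stretch does the top of the pass stand? The transition state comes at 57% of the stretch of the path in which the bonds change. As for its place, the blind forecast that the transition state would be central does not hold: judged by how far the bond changes have come, the transition state is late.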